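Look at `CC[C:7]#[N+:6][O-:9].CC[C:3]#[C:2]C>>CC[c:7]1[n:6][o:9][c:2](C)[c:3]1CC` and ask which bonds have to be made and broken. C7-C3 and O9-C2 have to form, and none has to break outright. What else can you read off the drawing? C7 carries an ethyl group and is bonded to N6, and N6 is bonded to O9. N6 bears the formal plus charge and O9 the formal minus charge. On the other partner, C3 carries an ethyl group and C2 a methyl group. C7-N6 and C3-C2 are drawn as triple bonds, and both stand in the ring of the product. That ring is five-membered: C7, N6, O9, C2 and C3.

The step drawn here, read from left to right, is a 1,3-dipolar cycloaddition of a nitrile oxide to an alkyne.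

And the saddle point? There the reacting atoms form a ring of five atoms. It was optimised at B3LYP-D3(BJ)/def2-SVP, as were the minima on both sides, and each further level you meet today is a single point on those structures. So how high is the barrier, and how far does the number differ from level to level? You need one convention for that: unless something else is named, barriers are counted from the separated molecules and given in electronic energy, in the gas phase, at B3LYP-D3(BJ)/def2-SVP.

Start with the level of the structures, where the calculation gives a barrier of 12.6 kcal/mol at B3LYP-D3(BJ)/def2-SVP in the gas phase, in electronic energy, above the separated molecules. The whole step comes with a reaction energy of -79.4 kcal/mol at B3LYP-D3(BJ)/def2-SVP in the gas phase, in electronic energy, between the separate, relaxed molecules of the two sides.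

Now keep the structures and change the level. What comes out at B3LYP/6-31G(d)? You get a barrier of 17.9 kcal/mol at B3LYP/6-31G(d)//B3LYP-D3(BJ)/def2-SVP in the gas phase, in electronic energy, above the separated molecules. For the whole step, the same level has a reaction energy of -75.4 kcal/mol at B3LYP/6-31G(d)//B3LYP-D3(BJ)/def2-SVP in the gas phase, in electronic energy, between the separate, relaxed molecules of the two sides. Set against the starting level, with B3LYP-D3(BJ)/def2-SVP as the reference, B3LYP/6-31G(d)//B3LYP-D3(BJ)/def2-SVP gives a barrier, counted from the separated molecules, that is 5.3 kcal/mol higher, in electronic energy in the gas phase.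

Next take PBE0-D3(BJ)/def2-TZVP, with a barrier of 15.2 kcal/mol at PBE0-D3(BJ)/def2-TZVP//B3LYP-D3(BJ)/def2-SVP in the gas phase, in electronic energy, above the separated molecules. The step itself comes to a reaction energy of -82.6 kcal/mol at PBE0-D3(BJ)/def2-TZVP//B3LYP-D3(BJ)/def2-SVP in the gas phase, in electronic energy, between the separate, relaxed molecules of the two sides. Again the comparison: with B3LYP-D3(BJ)/def2-SVP as the reference, PBE0-D3(BJ)/def2-TZVP//B3LYP-D3(BJ)/def2-SVP gives a barrier, counted from the separated molecules, that is 2.6 kcal/mol higher, in electronic energy in the gas phase.

Two levels remain, with one functional and two basis sets. Begin with ωB97X-D/def2-SVP, which yields a barrier of 16.4 kcal/mol at ωB97X-D/def2-SVP//B3LYP-D3(BJ)/def2-SVP in the gas phase, in electronic energy, above the separated molecules. Its figure for the whole step is a reaction energy of -85.6 kcal/mol at ωB97X-D/def2-SVP//B3LYP-D3(BJ)/def2-SVP in the gas phase, in electronic energy, between the separate, relaxed molecules of the two sides. Against the starting level, with B3LYP-D3(BJ)/def2-SVP as the reference, ωB97X-D/def2-SVP//B3LYP-D3(BJ)/def2-SVP gives a barrier, counted from the separated molecules, that is 3.8 kcal/mol higher, in electronic energy in the gas phase.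

And the other basis set? ωB97X-D/6-311+G(d,p) yields a barrier of 17.4 kcal/mol at ωB97X-D/6-311+G(d,p)//B3LYP-D3(BJ)/def2-SVP in the gas phase, in electronic energy, above the separated molecules. For the whole step you read a reaction energy of -81.1 kcal/mol at ωB97X-D/6-311+G(d,p)//B3LYP-D3(BJ)/def2-SVP in the gas phase, in electronic energy, between the separate, relaxed molecules of the two sides. Last comes the shift: with B3LYP-D3(BJ)/def2-SVP as the reference, ωB97X-D/6-311+G(d,p)//B3LYP-D3(BJ)/def2-SVP gives a barrier, counted from the separated molecules, that is 4.8 kcal/mol higher, in electronic energy in the gas phase.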